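Which way does this diene rearrange, through a chair or through a boat, and how high is each barrier?

Let us begin with the drawing, `C/[CH:5]=[CH:6]/[CH2:7][CH2:1]/[CH:3]=[CH:4]/c1cccc(F)c1`. C5 carries a methyl group and C4 carries an aryl ring with fluorine at the meta position. Each of these two atoms is one end of an alkene: C5 is double-bonded to C6, and C4 is double-bonded to C3. Both double bonds are drawn trans. Between them stand two methylene groups, C7 and C1, joined by a single bond. Walk from C5 through C6, C7, C1 and C3 to C4 and you have six carbons in a row, with a double bond at each end of the row.

Now bring the two ends of that row towards each other. C5-C4 forms. C7-C1 breaks. C6-C7 rises to a double bond, and C1-C3 rises to a double bond. C5-C6 drops to a single bond, and C3-C4 drops to a single bond. Written out, the first path is `C/[CH:5]=[CH:6]/[CH2:7][CH2:1]/[CH:3]=[CH:4]/c1cccc(F)c1>>C[C@H:5]([CH:6]=[CH2:7])[C@@H:4](c1cccc(F)c1)[CH:3]=[CH2:1]` and the second is `C/[CH:5]=[CH:6]/[CH2:7][CH2:1]/[CH:3]=[CH:4]/c1cccc(F)c1>>C[C@@H:5]([CH:6]=[CH2:7])[C@@H:4](c1cccc(F)c1)[CH:3]=[CH2:1]`.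

The bonds are the same on both paths, so the fork lies in the name of each path. At the transition state the reacting atoms form a ring of six atoms, lying roughly as in the boat form of cyclohexane on one path and as in the chair form on the other. The boat path leads to `[CH2:7]=[CH:6][C@@H:5](C)[C@H:4]([CH:3]=[CH2:1])c1cccc(F)c1` and the chair path to `[CH2:1]=[CH:3][C@H:4](c1cccc(F)c1)[C@@H:5](C)[CH:6]=[CH2:7]`. Compare the two drawings and you find the same connections: a vinyl group on C5 and on C4, with the methyl group and the aryl ring now on neighbouring carbons. The drawn configuration at C5 is reversed while that at C4 stays, so these are two diastereomers.

Before any numbers, what would one expect from these structures? The forecaster reasoned that both trans alkenes would let the methyl group and the aryl ring sit pseudo-equatorial in the chair. It reasoned that the boat would suffer from eclipsing of the two allyl fragments and from the hydrogens on C6 and C3 approaching each other across the ring. The forecaster judged that the aryl ring would stabilise either transition state to a similar degree. It thought that the small methyl group would add little difference. The forecaster expected that the chair path would have the lower barrier and that a clear gap would remain, with the aryl ring perhaps narrowing it slightly.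

What follows is electronic energy at ωB97M-V/def2-TZVP on geometries from B3LYP-D3(BJ)/def2-SVP in the gas phase, with each barrier counted from the reactant at its lowest located minimum, wherever nothing else is named. On the order of the two barriers, the blind forecast that the chair path would have the lower barrier holds: the barrier in electronic energy above the reactant at its lowest located minimum at ωB97M-V/def2-TZVP//B3LYP-D3(BJ)/def2-SVP in the gas phase on the boat path, 47.4 kcal/mol, is higher than that on the chair path, 39.3 kcal/mol. The blind forecast of 6.0 kcal/mol for the gap by which the chair path would lie below the other, both barriers taken in electronic energy above the reactant at its lowest located minimum at ωB97M-V/def2-TZVP//B3LYP-D3(BJ)/def2-SVP in the gas phase, came out 2.1 kcal/mol too small.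

Now let us walk along each path to its saddle point. The bond orders are of Wiberg's kind, in the IAO basis, at B3LYP-D3(BJ)/def2-SVP. The boat saddle point shows C5-C4 at 2.34 Å and C7-C1 at 2.43 Å at the boat transition state, and the two forming and breaking bonds have made 54% of their change in bond order on average. At the boat transition state, C7-C1 is further along than C5-C4, and the calculation has a synchronicity of 0.66 at the boat transition state. Turning to the other path, the optimised structure has C5-C4 at 2.17 Å and C7-C1 at 2.26 Å at the chair transition state, and the two forming and breaking bonds have made 55% of their change in bond order on average. For this saddle point the computed value is a synchronicity of 0.81 at the chair transition state. The transition state is central in both paths.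

Now for the verdict on the fork. The barrier in electronic energy above the reactant at its lowest located minimum at ωB97M-V/def2-TZVP//B3LYP-D3(BJ)/def2-SVP in the gas phase of the chair path lies 8.1 kcal/mol below that of the boat path, and the chair path is favoured over the boat path, of the paths computed. As for the products, the reaction energy in electronic energy between the reactant and the product, each at its lowest located minimum at ωB97M-V/def2-TZVP//B3LYP-D3(BJ)/def2-SVP in the gas phase on the boat path, 5.3 kcal/mol, and that on the chair path, 5.1 kcal/mol, are about the same.

What sets the two saddle points apart? Begin with the forming bond and the breaking bond: C5-C4 at the chair transition state, 2.17 Å, is shorter than that bond at the boat transition state, 2.34 Å, and C7-C1 at the boat transition state, 2.43 Å, is longer than that bond at the chair transition state, 2.26 Å. Next, how far have these bonds come? The mean share of their change in bond order that the two forming and breaking bonds have made at the boat transition state, 54%, and that at the chair transition state, 55%, are about the same. The balance between them comes next: the synchronicity at the boat transition state, 0.66, is smaller than that at the chair transition state, 0.81. Now look at the energies from the geometry calculation: the barrier in electronic energy above the reactant at its lowest located minimum at B3LYP-D3(BJ)/def2-SVP in the gas phase on the boat path, 39.5 kcal/mol, is higher than that on the chair path, 33.8 kcal/mol.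

And the C7-C1 distance at the transition state, does it go along with the barrier here?

In this pair the lower barrier in electronic energy above the reactant at its lowest located minimum at ωB97M-V/def2-TZVP//B3LYP-D3(BJ)/def2-SVP in the gas phase goes with the shorter C7-C1 distance at the transition state.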